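The forecaster could see the two drawn molecules, the product, the bonds that change, the level and the medium. It could see no number of the calculation: no energy, no length, no charge. What it had on the bench in front of it is this: `[H]/[N:3]=[N+:7](/CN)[CH2-:4].C=[CH:8]C>>C=[C:8](C)[NH:3][N:7](CN)[CH3:4]`. Partner A is `[H]/[N:3]=[N+:7](\[CH2-:4])CN`, which bears N3, C4 and N7, and partner B is `C=[CH:8]C`, which bears H8 and C8.

Read the drawing as you would read any scheme. N3 carries a hydrogen and a double bond to N7. N7 carries the plus charge, and C4, the methylene end beside it, carries the minus charge. C8 is the central carbon of propene and holds H8. In the drawn product N3 is joined to C8, the former H8 is bonded to C4, and the double bond of propene is still there. Two bonds form, C4-H8 and N3-C8, and one breaks, C8-H8. At the transition state the reacting atoms N3, N7, C4, H8 and C8 make a ring of five atoms.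

The forecaster pictured N3 joining C8 in one motion as H8 passes over to C4. It reasoned that the carbon-hydrogen bond at C8 should be strong and unactivated. The forecaster thought the groups on C8 would do nothing to invite attack by N3. It expected C4 to have to reach across a tight ring for H8, at poor angles for the transfer. The forecaster argued that the reaction should have only a weak driving force to help it along. It inferred a figure for the barrier from these costs. For the geometry, the forecaster assumed that heavy-atom bonding would trail the motion of the hydrogen. It expected C8-H8 to be clearly stretched and N3-C8 to be still long. It reasoned that both partial bonds should have come a comparable way, and it concluded that the transition state would be central.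

Now the optimised structures, beginning with the bond that has to go. The breaking bond starts as C8-H8 measuring 1.10 Å at the reactant end of the path. At the saddle point the calculation has C8-H8 measuring 1.32 Å at the transition state. The forecast of 1.35 Å for C8-H8 is 0.03 Å longer than the calculated value and counts as a hit.

Next, the new bond between nitrogen and carbon, which ends as N3-C8 measuring 1.41 Å at the product end of the path. The saddle point has N3-C8 measuring 1.98 Å at the transition state; the forecast of 1.95 Å for N3-C8 is 0.03 Å shorter than the calculated value and counts as a hit. At the receiving end of the hydrogen, the structures show C4-H8 measuring 1.50 Å and C4-H8 measuring 1.11 Å at the product end of the path.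

How far have the bonds come? The bond orders are of Wiberg's kind, in the IAO basis and the charges are IAO charges, at B3LYP-D3(BJ)/def2-SVP. The saddle point carries a bond order of 0.49 for N3-C8 at the transition state, a bond order of 0.39 for C4-H8 and a bond order of 0.55 for C8-H8. Measured against the whole change, N3-C8 stands at 45% of its change in bond order, C4-H8 stands at 42% of its change in bond order and C8-H8 stands at 41% of its change in bond order. N3-C8 and C4-H8 are about equally far along at the transition state. The three forming and breaking bonds have made 42% of their change in bond order on average at the transition state, and the blind forecast that the transition state would be central holds: this is a central transition state.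

A chemist also wants to know where the charge goes. N3 starts with -0.53 e on N3 at the reactant end of the path and stands at -0.38 e on N3 at the transition state. C8 starts with -0.10 e on C8 at the reactant end of the path and stands at -0.03 e on C8 at the transition state. Between the molecules, partner A has given up 0.03 e of charge at the transition state, and partner B has taken up 0.03 e of charge at the transition state.

That leaves the price of the step. Unless something else is named, an energy here is an electronic energy at ωB97M-V/def2-TZVP on geometries from B3LYP-D3(BJ)/def2-SVP in the gas phase, and a barrier is counted from the separated molecules. For the orbitals of the two molecules, the gap from the HOMO of partner B to the LUMO of partner A at B3LYP-D3(BJ)/def2-SVP, 6.7 eV, is larger than the gap from the HOMO of partner A to the LUMO of partner B at B3LYP-D3(BJ)/def2-SVP, 5.7 eV. Bending both molecules into their saddle-point shapes has a cost, and the contact between them pays some of it back. The 31.2 kcal/mol of electronic energy to distort partner A, the 26.1 kcal/mol of electronic energy to distort partner B and the electronic interaction energy of -24.8 kcal/mol between them add up to the barrier of 32.5 kcal/mol in electronic energy above the separated molecules at B3LYP-D3(BJ)/def2-SVP in the gas phase. Another method gives a barrier of 38.9 kcal/mol in electronic energy above the separated molecules at M06-2X/def2-TZVP//B3LYP-D3(BJ)/def2-SVP in the gas phase. The figure to judge by is a barrier of 38.2 kcal/mol in electronic energy above the separated molecules at ωB97M-V/def2-TZVP//B3LYP-D3(BJ)/def2-SVP in the gas phase. The blind forecast of 38.0 kcal/mol for the barrier in electronic energy above the separated molecules at ωB97M-V/def2-TZVP//B3LYP-D3(BJ)/def2-SVP in the gas phase lies 0.2 kcal/mol under the calculated value and counts as a hit.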